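Student: What happens, bond by bond, in `CC[N:7]=[N+:8]=[N-:1].COCC[C:6]#[CH:2]>>CC[n:7]1[n:8][n:1][c:6](CCOC)[cH:2]1`?

Tutor: That is best taken in small steps, starting from the drawing. Two bonds have to be made: N7-C2 and N1-C6. Every atom of `CCN=[N+]=[N-]` and of `C#CCCOC` stands again in `CCn1cc(CCOC)nn1`, so nothing has to leave.

Read the azide along its chain. N7 carries the ethyl group, N8 in the middle carries the formal plus charge, and N1 at the end carries the formal minus charge. In the alkyne, C2 is the end carbon with its hydrogen, C6 carries the methoxyethyl chain, and C2-C6 is the triple bond. The product holds a five-membered ring. Going round it, one meets N7, N8, N1, C6 and C2, with the ethyl group on N7, the chain on C6 and the hydrogen on C2. N7-C2 closes the ring on one side and N1-C6 on the other.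

As drawn, from left to right, this step is a 1,3-dipolar cycloaddition of an azide to an alkyne.

Two things are open here: where on the way the transition state lies, and how the work is shared between the two new bonds. To follow them we need a common yardstick. Unless something else is named, barriers are counted from the complex of the two partners and given in electronic energy, in the gas phase, at B3LYP-D3(BJ)/def2-SVP. By bond order is meant the Wiberg bond order in the IAO basis. Along the path the bonds change in one stage.

Begin with the gap between N7 and C2 and the gap between N1 and C6. At 3% of the stretch of the path in which the bonds change, the electronic energy at B3LYP-D3(BJ)/def2-SVP in the gas phase is 13.4 kcal/mol above the complex of the two partners, with N7-C2 at 2.44 Å (bond order 0.08), N1-C6 at 2.53 Å (0.07).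

Now the matter of sequence: do N7-C2 and N1-C6 change together, or one after the other? Along the path N7-C2 and N1-C6 change together. N7-C2 reaches half of its change at 53% of the stretch of the path in which the bonds change, and N1-C6 reaches half of its change at 55% of that stretch.

How far has each of them come at the transition state? At the transition state, N7-C2 and N1-C6 are about equally far along.

Where, then, does the transition state lie? Judged by how far the bond changes have come at the transition state, 22% on average (under 40% early, over 60% late), the transition state is early; the per cent of the stretch says where it lies on the way, which is another measure. 29% of the stretch of the path in which the bonds change lies before the transition state.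

And how high does it stand? The calculation puts the climb at a 19.2 kcal/mol barrier above the complex of the two partners, in electronic energy at B3LYP-D3(BJ)/def2-SVP in the gas phase. Beside it stands a 23.3 kcal/mol barrier above the complex of the two partners, in electronic energy at ωB97M-V/def2-TZVP//B3LYP-D3(BJ)/def2-SVP in the gas phase.

Return now to N7 and C2, and to N1 and C6, at one more point of the path. At 29% of the stretch of the path in which the bonds change, the electronic energy at B3LYP-D3(BJ)/def2-SVP in the gas phase is 19.2 kcal/mol above the complex of the two partners, with N7-C2 at 2.17 Å (bond order 0.29), N1-C6 at 2.21 Å (0.28). The point at 29% of that stretch is not the path's end: its energy stands 89.6 kcal/mol above the minimum at the product end of the path. For the whole step the calculation gives a -70.4 kcal/mol reaction energy between the minima at the two ends of the path, in electronic energy at B3LYP-D3(BJ)/def2-SVP in the gas phase.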